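Question: what is the barrier of the step `CO[C:6]([O:3][CH2:4][C:1](Cl)=[CH2:2])=[S:5]>>CO[C:6](=[O:3])[S:5][CH2:2][C:1](Cl)=[CH2:4]`, and which numbers can stand for it?

The bond S5-C2 has to form and the bond O3-C4 has to break. In the reactant, C6 carries S5 as a double bond, O3 as a single bond and a methoxy group. C1 carries a chlorine atom and is doubly bonded to C2. On the product side, C6-O3 rises to a double bond and S5-C6 drops to a single bond. In the same step, C4-C1 rises to a double bond and C1-C2 drops to a single bond. The step drawn here, read from left to right, is a concerted [3,3] rearrangement of an O-allylic thiono compound to the S-allylic thiolo compound. At the transition state the reacting atoms form a ring of six atoms, and its shape is chair.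

Three questions are open. How high is this climb? What becomes of the number as the kind of energy changes? What becomes of it on the same geometries at other levels?

The level is ωB97M-V/def2-TZVP//B3LYP-D3(BJ)/def2-SVP in the gas phase and the energies are given in electronic energy, unless something else is named; a barrier is counted from the reactant at its lowest located minimum. The calculation gives a barrier above the reactant at its lowest located minimum, in electronic energy at ωB97M-V/def2-TZVP//B3LYP-D3(BJ)/def2-SVP in the gas phase that comes to 34.2 kcal/mol.

The kinds of energy come next, starting from this bare electronic value. Zero-point energy brings a barrier above the reactant at its lowest located minimum, in electronic energy with zero-point energy at ωB97M-V/def2-TZVP//B3LYP-D3(BJ)/def2-SVP in the gas phase that comes to 32.5 kcal/mol. At B3LYP-D3(BJ)/def2-SVP in the gas phase, electronic energy with zero-point energy in place of electronic energy lowers the barrier, counted from the reactant at its lowest located minimum, by 1.7 kcal/mol.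

The enthalpy of activation is the difference in enthalpy between the saddle point and the reactant, which is the electronic difference with the zero-point and thermal terms included.

The enthalpy column holds a barrier above the reactant at its lowest located minimum, in enthalpy at ωB97M-V/def2-TZVP//B3LYP-D3(BJ)/def2-SVP in the gas phase that comes to 32.3 kcal/mol. At B3LYP-D3(BJ)/def2-SVP in the gas phase, enthalpy in place of electronic energy lowers the barrier, counted from the reactant at its lowest located minimum, by 1.9 kcal/mol.

Free energy brings a barrier above the reactant at its lowest located minimum, in free energy (harmonic, 1 atm) at ωB97M-V/def2-TZVP//B3LYP-D3(BJ)/def2-SVP in the gas phase that comes to 33.0 kcal/mol. At B3LYP-D3(BJ)/def2-SVP in the gas phase, free energy (harmonic, 1 atm) in place of electronic energy lowers the barrier, counted from the reactant at its lowest located minimum, by 1.2 kcal/mol. The treatment of the low modes brings a barrier above the reactant at its lowest located minimum, in free energy (low modes after Grimme, 1 atm) at ωB97M-V/def2-TZVP//B3LYP-D3(BJ)/def2-SVP in the gas phase that comes to 33.0 kcal/mol. The standard state brings a barrier above the reactant at its lowest located minimum, in free energy (harmonic, 1 M) at ωB97M-V/def2-TZVP//B3LYP-D3(BJ)/def2-SVP in the gas phase that comes to 33.0 kcal/mol. Both choices at once bring a barrier above the reactant at its lowest located minimum, in free energy (low modes after Grimme, 1 M) at ωB97M-V/def2-TZVP//B3LYP-D3(BJ)/def2-SVP in the gas phase that comes to 33.0 kcal/mol.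

Now the structures stay as they are and the method for the energy is exchanged. In the calculation, with the saddle point and the minima on both sides kept as optimised at B3LYP-D3(BJ)/def2-SVP, the barrier in electronic energy above the reactant at its lowest located minimum in the gas phase comes to 29.3 kcal/mol at B3LYP-D3(BJ)/def2-SVP, 27.6 kcal/mol at B3LYP-D3(BJ)/6-31G(d), 35.6 kcal/mol at M06-2X/def2-TZVP, 36.2 kcal/mol at ωB97X-D/def2-SVP and 34.2 kcal/mol at ωB97M-V/def2-TZVP. Each of these can also be read against the level of the geometry. With B3LYP-D3(BJ)/def2-SVP as the reference, B3LYP-D3(BJ)/6-31G(d)//B3LYP-D3(BJ)/def2-SVP gives a barrier, counted from the reactant at its lowest located minimum, that is 1.7 kcal/mol lower, in electronic energy in the gas phase. Next, with B3LYP-D3(BJ)/def2-SVP as the reference, M06-2X/def2-TZVP//B3LYP-D3(BJ)/def2-SVP gives a barrier, counted from the reactant at its lowest located minimum, that is 6.3 kcal/mol higher, in electronic energy in the gas phase. Last, with B3LYP-D3(BJ)/def2-SVP as the reference, ωB97X-D/def2-SVP//B3LYP-D3(BJ)/def2-SVP gives a barrier, counted from the reactant at its lowest located minimum, that is 6.9 kcal/mol higher, in electronic energy in the gas phase.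

The path ends at `[CH2:4]=[C:1](Cl)[CH2:2][S:5][C:6](=[O:3])OC`, where sulfur holds the allylic chain and oxygen is the doubly bonded partner of C6. The step has a reaction energy of -11.2 kcal/mol between the minima at the two ends of the path, in electronic energy at B3LYP-D3(BJ)/def2-SVP in the gas phase. The step has a reaction energy of -12.4 kcal/mol between the minima at the two ends of the path, in electronic energy at ωB97M-V/def2-TZVP//B3LYP-D3(BJ)/def2-SVP in the gas phase.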